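In `[O-][S@@+]1CCCC[C@]1(C[OH:5])c1cccnc1.CN(C)c1cc[n+:9]([C:4](C)=O)cc1.CC(C)C(=O)[O-:6]>>C[C:4](=O)[O:5]C[C@]1(c2cccnc2)CCCC[S@+]1[O-].CC(C)C(=O)[OH:6].CN(C)c1cc[n:9]cc1`, the bonds to be made are O5-C4 and H5-O6, and the bonds to be broken are C4-N9 and O5-H5. In kind, the step is an acyl transfer from an acyl pyridinium ion to an alcohol, with a carboxylate taking the proton.

The structures as drawn define the setting for each of these bonds. The substrate holds O5 in a hydroxyl group, with H5 bonded to it. The methylene of that group is attached to a ring carbon that also bears a pyridine ring. This ring carbon is bonded to a sulfur atom, and the ring holding both is six-membered. The sulfur carries an oxygen, and the drawing places a formal positive charge on the sulfur and a formal negative charge on that oxygen. In the acetyl dimethylaminopyridinium, C4 is the carbonyl carbon of the acetyl group. It bears a methyl group and is bonded to N9, the ring nitrogen, which carries a formal positive charge. The dimethylamino group stands on the ring carbon para to N9. In the isobutyrate, O6 is a carboxylate oxygen with a formal negative charge. On the product side, the acetyl group sits on O5 in an ester group, the former H5 sits on O6 in isobutyric acid, and N9 is the neutral ring nitrogen of a dimethylaminopyridine.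

Several matters are open. At the transition state, how close is O5 to C4? How far is C4-N9 stretched? Where does H5 stand between O5 and O6? What does the step cost in energy, and where does it finish?

For the discussion of bonding, Wiberg bond orders stem from GFN2-xTB. The transition state shows 1.96 Å for O5-C4 and 1.15 Å for H5-O6 and 1.52 Å for C4-N9 and 1.27 Å for O5-H5. As references for the bonds to be broken, the computation finds C4-N9 measuring 1.47 Å at the start of the path and an O5-H5 distance of 1.00 Å at the path's start. The matching references for the bonds to be made are an O5-C4 distance of 1.37 Å at the path's end and an H5-O6 distance of 0.97 Å at the end of the path.

Distances alone leave the extent of bonding open, and the bond orders address it atom by atom. Around C4, the computed structure shows an O5-C4 bond order of 0.33 at the saddle point, alongside a C4-N9 bond order of 0.83. Around H5, the same structure has an O5-H5 bond order of 0.33, alongside an H5-O6 bond order of 0.50.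

The energy of the step remains. The source of both energies and geometries is OrbMol v2, a neural network potential. The potential was built to copy ωB97M-V/def2-TZVPD. The electronic energies were corrected by a small network trained on related steps at the potential's target DFT level. For the energies discussed next, gas-phase electronic energy is meant, measured from the minimum at the start of the path; in that minimum the molecules lie together as a single complex. How high is the step? The calculation assigns it a 7.8 kcal/mol barrier. And where does the step finish? The computed profile closes with a -12.9 kcal/mol reaction energy between the path's two minima, with the products still together as one complex. Only one starting arrangement and conformer of the partners was followed. The electronic energies contain no zero-point energy, while a hydrogen moves in this step. The path ends with the pyridine off the carbon, and a shallow adduct in between cannot be ruled out at the reference level.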